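What does a ring at the end of a two-carbon chain do to a hydrogen moving from sulfur to silicon?

Take the cyclopentyl member first, `[SiH2-][SH+]CCC1CCCC1`, and its step as drawn: `C1CCC(CC[S@@H+:2][SiH2-:5])C1>>C1CCC(CC[S:2][SiH3:5])C1`. Sulfur S2 carries a formal positive charge and holds H2. Silicon Si5, bonded to S2, carries a formal negative charge. H2 moves across that pair of atoms: S2-H2 breaks, and Si5-H2 forms. The product, `[SiH3:5][S:2]CCC1CCCC1`, is neutral at both atoms, with three hydrogens on Si5.

What has been changed in the second member, `COc1cccc(CC[SH+:2][SiH2-:5])c1`? A 3-methoxyphenyl group takes the place of the cyclopentyl group, and the reacting atoms S2, Si5 and H2 stay as they are. The group sits on neither S2 nor Si5, and on no atom next to them: two methylene groups stand between it and S2. Does a change at this distance reach the barrier? Does it reach the two bonds to H2, the charges on S2 and Si5, or the energy of the whole step?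

Now the barrier. The level is ωB97M-V/def2-TZVP//B3LYP-D3(BJ)/def2-SVP in the gas phase, the energies are given in electronic energy and a barrier is counted from the reactant at its lowest located minimum, unless something else is named. In the calculation, from the 3-methoxyphenyl member to the cyclopentyl member the barrier in electronic energy above the reactant at its lowest located minimum at ωB97M-V/def2-TZVP//B3LYP-D3(BJ)/def2-SVP in the gas phase goes down by 1.5 kcal/mol, from 20.7 kcal/mol to 19.2 kcal/mol.

What do the two transition states show at the bonds that change? The charges are IAO charges and the bond orders are of Wiberg's kind, in the IAO basis, at B3LYP-D3(BJ)/def2-SVP. The group stands on the chain attached to S2. The bond to ask about next is S2-H2, and then Si5-H2, in each member. For this pair of bonds, at the transition state of the 3-methoxyphenyl member, S2-H2 and Si5-H2 are about equally far along. In the other member, Si5-H2 and S2-H2 are about equally far along at the transition state of the cyclopentyl member. Set side by side, the two members are about the same in the share of its change in bond order that Si5-H2 has made, the share of its change in bond order that S2-H2 has made and the charge on H2, all at the transition state.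

How is charge spread over Si5 and S2 at the saddle point? The calculation places 0.19 e on Si5 at the transition state of the 3-methoxyphenyl member and -0.06 e on S2. Beside these stand 0.17 e on Si5 at the transition state of the cyclopentyl member and -0.04 e on S2.

Where does the step end? The 3-methoxyphenyl member arrives at `COc1cccc(CC[S:2][SiH3:5])c1`, with Si5 again holding three hydrogens. For the energy between the two ends of the step, the reaction energy in electronic energy between the reactant and the product, each at its lowest located minimum at ωB97M-V/def2-TZVP//B3LYP-D3(BJ)/def2-SVP in the gas phase for the 3-methoxyphenyl member, -44.8 kcal/mol, and that for the cyclopentyl member, -44.2 kcal/mol, are about the same.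

And the two barriers at the level that gave the geometries? There, the barrier in electronic energy above the reactant at its lowest located minimum at B3LYP-D3(BJ)/def2-SVP in the gas phase for the 3-methoxyphenyl member, 16.1 kcal/mol, and that for the cyclopentyl member, 15.4 kcal/mol, are about the same.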